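How high is the barrier of the step `CC(C)(C)[N:7](CCC[CH2:8][Br:6])CCn1c(Sc2nc3cccc(Cl)c3s2)nc2c(N)ncnc21>>CC(C)(C)[N+:7]1(CCn2c(Sc3nc4cccc(Cl)c4s3)nc3c(N)ncnc32)CCC[CH2:8]1.[Br-:6]`, and how long are N7-C8 and C8-Br6 at its transition state?

The forecaster thought that a neutral molecule turning into an ion pair would decide most of the outcome. It reasoned that nothing would stabilise the growing charges, so the barrier should be raised and the transition state should be late. The forecaster judged the ring size favourable, but it expected the short tether to bend the angle at C8 away from ideal at some cost in energy. The tert-butyl group was thought to enrich N7 in electrons, but the forecaster expected a penalty at the forming quaternary centre to roughly cancel that gain. The forecaster expected the large purine-like and benzothiazole units to help, on the mistaken premise that the positive charge disperses onto them, when in fact a saturated link keeps them out of conjugation with N7. It also thought that the departing bromide might find stabilising contacts that would lower the barrier somewhat. The forecaster inferred a single figure for the barrier from these points. The forecaster expected C8-Br6 to be stretched beyond its normal length. N7-C8 should be clearly formed there but longer than a finished ammonium bond.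

The reaction is a ring closure in which an amine displaces bromide from its own chain. In the reactant N7 bears a tert-butyl group, the four-carbon chain that ends in C8 and a two-carbon link to the ring system. N7-C8 forms and C8-Br6 breaks. The drawn product holds a five-membered ring with a positively charged nitrogen, and bromide stands apart as the anion.

A neural network potential, OrbMol v2, supplied both geometries and energies. The measure is free energy (298 K, 1 atm, low modes after Grimme) in the gas phase, the zero the minimum at the reactant end of the path, unless said otherwise.

The calculation gives a 29.0 kcal/mol barrier. The blind forecast of 25.0 kcal/mol for the barrier lies 4.0 kcal/mol under the calculated value. The step as a whole carries a 10.1 kcal/mol reaction energy, between the minima at the two ends of the path, where the products lie together as an ion pair. Only one starting conformer was followed.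

The two changing bonds are the next question. Bond orders are Wiberg's, from GFN2-xTB. The saddle point carries a bond order of 0.34 for N7-C8 at the transition state and a bond order of 0.54 for C8-Br6. By these bond orders, the transition state lies earlier than the late one that was forecast.

For the forming bond, the computed structures give an N7-C8 distance of 1.53 Å at the product end of the path, while the saddle point shows an N7-C8 distance of 2.04 Å at the transition state. The forecast of 2.05 Å for N7-C8 is 0.01 Å longer than the calculated value.

On the breaking side stands a C8-Br6 distance of 1.95 Å at the reactant end of the path, and the optimised saddle point has a C8-Br6 distance of 2.53 Å at the transition state. The forecast of 2.60 Å for C8-Br6 is 0.07 Å longer than the calculated value. The potential's training target was ωB97M-V/def2-TZVPD, which it reproduces approximately. The reaction energy is uphill only because nothing solvates the ions in the gas phase: in a polar solvent such a ring closure runs downhill, to the ammonium salt.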